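I begin with the drawing: `c1csc(/[CH:9]=[CH:6]/[CH:8]=[CH2:3])c1.CC(=O)OC[CH:1]=[O:2]>>CC(=O)OC[C@@H:1]1[CH2:3][CH:8]=[CH:6][C@H:9](c2cccs2)[O:2]1`. C9 carries the thienyl ring. C3 is the bare methylene end of the diene. C6 and C8 are the two inner carbons. C1 is the aldehyde carbon: it bears the acetoxymethyl group and a double bond to O2.

The step drawn here, read from left to right, is a hetero-Diels-Alder reaction of a diene with a heterodienophile.

I commit to the bonds now. C3-C1 forms. C9-O2 forms. C1-O2 drops to a single bond. C3-C8 drops to a single bond, and so does C6-C9. C8-C6 rises to a double bond. The product is a ring of six atoms with O2 in it.

How high is the climb? The forecaster reasoned that the step would be slow because the carbonyl pi bond was strong and the oxygen a poor nucleophile. The diene would also have to pay for losing conjugation with the thienyl ring and for adopting the cisoid shape. The forecaster thought the donor-acceptor pairing would bring the barrier down noticeably.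

And how much energy comes back? The forecaster reasoned that two pi bonds would become two sigma bonds. It expected the new carbon-oxygen sigma bond to make the adduct clearly lower in energy, though less so than an all-carbon adduct. It thought the lost conjugation between thienyl ring and diene would trim that gain.

Now I need a number. Energies are given in electronic energy at ωB97M-V/def2-TZVP//B3LYP-D3(BJ)/def2-SVP in the gas phase and a barrier is counted from the separated molecules, unless something else is named. The calculation gives a barrier of 20.9 kcal/mol above the separated molecules, in electronic energy at ωB97M-V/def2-TZVP//B3LYP-D3(BJ)/def2-SVP in the gas phase. The blind forecast of 24.0 kcal/mol for the barrier in electronic energy above the separated molecules at ωB97M-V/def2-TZVP//B3LYP-D3(BJ)/def2-SVP in the gas phase proved 3.1 kcal/mol too high.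

Where do I start counting? A second count gives a barrier of 24.4 kcal/mol above the complex of the two partners, in electronic energy at ωB97M-V/def2-TZVP//B3LYP-D3(BJ)/def2-SVP in the gas phase. I now take the same two zeros to the geometry's own level. Counted from the complex of the two partners the barrier in electronic energy at B3LYP-D3(BJ)/def2-SVP in the gas phase is 5.1 kcal/mol higher than counted from the separated molecules. One caution: in a basis of this size each partner borrows the other's basis functions once the two are close, which lowers the complex and the transition state by a few kcal/mol against the separated molecules (basis-set superposition).

Next I keep the geometries and change the method. On the geometries optimised at B3LYP-D3(BJ)/def2-SVP, the saddle point's and those of the minima on both sides, the barrier in electronic energy above the separated molecules in the gas phase comes to 15.4 kcal/mol at B3LYP-D3(BJ)/def2-SVP, 16.0 kcal/mol at PBE0-D3(BJ)/def2-TZVP, 19.6 kcal/mol at ωB97X-D/6-311+G(d,p) and 20.9 kcal/mol at ωB97M-V/def2-TZVP. I take the shifts one at a time. Going from B3LYP-D3(BJ)/def2-SVP to PBE0-D3(BJ)/def2-TZVP//B3LYP-D3(BJ)/def2-SVP, in electronic energy in the gas phase, moves the barrier, counted from the separated molecules, by 0.6 kcal/mol: the two values count as about the same. Going from B3LYP-D3(BJ)/def2-SVP to ωB97X-D/6-311+G(d,p)//B3LYP-D3(BJ)/def2-SVP, in electronic energy in the gas phase, raises the barrier, counted from the separated molecules, by 4.2 kcal/mol.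

The continuum models come last. At B3LYP-D3(BJ)/def2-SVP, in electronic energy, a conductor-like polarizable continuum model of acetonitrile in place of the gas phase raises the barrier, counted from the separated molecules, by 1.9 kcal/mol, and at B3LYP-D3(BJ)/def2-SVP, in electronic energy, the SMD (solvation model based on density) continuum model of acetonitrile in place of the gas phase raises the barrier, counted from the separated molecules, by 2.3 kcal/mol. At B3LYP-D3(BJ)/def2-SVP, in electronic energy, a conductor-like polarizable continuum model of toluene in place of the gas phase moves the barrier, counted from the separated molecules, by 1.0 kcal/mol: the two values count as about the same, and at B3LYP-D3(BJ)/def2-SVP, in electronic energy, the SMD (solvation model based on density) continuum model of toluene in place of the gas phase raises the barrier, counted from the separated molecules, by 1.5 kcal/mol.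

Now I go to where the step leads. The path ends at a reaction energy of -19.7 kcal/mol between the minima at the two ends of the path, in electronic energy at ωB97M-V/def2-TZVP//B3LYP-D3(BJ)/def2-SVP in the gas phase. Its ends also show a reaction energy of -15.5 kcal/mol between the minima at the two ends of the path, in electronic energy at B3LYP-D3(BJ)/def2-SVP in the gas phase. The two sides show a reaction energy of -24.3 kcal/mol between the separate, relaxed molecules of the two sides, in electronic energy at ωB97M-V/def2-TZVP//B3LYP-D3(BJ)/def2-SVP in the gas phase. The blind forecast of -22.0 kcal/mol for the reaction energy in electronic energy between the separate, relaxed molecules of the two sides at ωB97M-V/def2-TZVP//B3LYP-D3(BJ)/def2-SVP in the gas phase proved 2.3 kcal/mol too high.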